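How high is the barrier for this step, and how far does the number differ from one level of theory to the next?

Let us start with the drawing, before any energy. The reaction as drawn is `C[Se@:2](=[O:7])[C@:5]1(c2c(F)c(F)c(F)c(F)c2F)CCC[CH2:3]1>>C[Se:2][OH:7].Fc1c(F)c(F)c([C:5]2=[CH:3]CCC2)c(F)c1F`. On the left, Se2 carries a methyl group, a doubly bonded oxygen, O7, and the ring carbon C5. C5 also carries a phenyl ring with five fluorine atoms, and it belongs to a ring of five carbons. Next to it in that ring stands C3, a methylene carbon, and one of its hydrogens is named H3.

Now read across the arrow. On the right, the former H3 is bonded to O7: the H3-O7 bond forms. The H3-C3 bond breaks, and the C5-Se2 bond breaks. C3-C5 rises to a double bond inside the ring. Se2-O7 drops to a single bond, and the selenium fragment leaves as a separate molecule that holds its methyl group, O7 and H3.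

As drawn, from left to right, this step is a selenoxide syn elimination.

The calculation locates a saddle point for this step, and there the reacting atoms form a ring of five atoms. That structure and the minima on both sides were optimised at B3LYP-D3(BJ)/def2-SVP; every other level here is a single point on those same structures. How high does the saddle point stand at the geometry's own level? What does each other level give? And how far does each single point stand from the geometry's own level?

One convention for the energies: what follows is electronic energy at B3LYP-D3(BJ)/def2-SVP in the gas phase, with each barrier counted from the reactant at its lowest located minimum, wherever nothing else is named.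

For this saddle point the calculation arrives at a barrier of 10.8 kcal/mol in electronic energy above the reactant at its lowest located minimum at B3LYP-D3(BJ)/def2-SVP in the gas phase. Now the single points, one basis set after another. The first of them comes to a barrier of 12.2 kcal/mol in electronic energy above the reactant at its lowest located minimum at B3LYP/6-31G(d)//B3LYP-D3(BJ)/def2-SVP in the gas phase. The next level on that basis set comes to a barrier of 12.7 kcal/mol in electronic energy above the reactant at its lowest located minimum at B3LYP-D3(BJ)/6-31G(d)//B3LYP-D3(BJ)/def2-SVP in the gas phase. Another basis set brings a barrier of 13.0 kcal/mol in electronic energy above the reactant at its lowest located minimum at B3LYP-D3(BJ)/def2-TZVP//B3LYP-D3(BJ)/def2-SVP in the gas phase. Keeping that basis set, the other functional gives a barrier of 15.1 kcal/mol in electronic energy above the reactant at its lowest located minimum at PBE0-D3(BJ)/def2-TZVP//B3LYP-D3(BJ)/def2-SVP in the gas phase.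

The two sides of the reaction have their own balance, taken in the same order. The geometry's own level has a reaction energy that comes to -1.9 kcal/mol in electronic energy between the separate, relaxed molecules of the two sides at B3LYP-D3(BJ)/def2-SVP in the gas phase. The first single point has a reaction energy that comes to -11.8 kcal/mol in electronic energy between the separate, relaxed molecules of the two sides at B3LYP/6-31G(d)//B3LYP-D3(BJ)/def2-SVP in the gas phase. Next stands a reaction energy that comes to 0.2 kcal/mol in electronic energy between the separate, relaxed molecules of the two sides at B3LYP-D3(BJ)/6-31G(d)//B3LYP-D3(BJ)/def2-SVP in the gas phase. Then comes a reaction energy that comes to -4.2 kcal/mol in electronic energy between the separate, relaxed molecules of the two sides at B3LYP-D3(BJ)/def2-TZVP//B3LYP-D3(BJ)/def2-SVP in the gas phase. The series closes with a reaction energy that comes to -0.8 kcal/mol in electronic energy between the separate, relaxed molecules of the two sides at PBE0-D3(BJ)/def2-TZVP//B3LYP-D3(BJ)/def2-SVP in the gas phase.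

What remains is the third question, again in the same order of levels. To begin, set against B3LYP-D3(BJ)/def2-SVP, B3LYP/6-31G(d)//B3LYP-D3(BJ)/def2-SVP raises the barrier, counted from the reactant at its lowest located minimum, by 1.4 kcal/mol; both barriers are in electronic energy in the gas phase. On the same basis set, set against B3LYP-D3(BJ)/def2-SVP, B3LYP-D3(BJ)/6-31G(d)//B3LYP-D3(BJ)/def2-SVP raises the barrier, counted from the reactant at its lowest located minimum, by 1.9 kcal/mol; both barriers are in electronic energy in the gas phase. Turning to the other basis set, set against B3LYP-D3(BJ)/def2-SVP, B3LYP-D3(BJ)/def2-TZVP//B3LYP-D3(BJ)/def2-SVP raises the barrier, counted from the reactant at its lowest located minimum, by 2.2 kcal/mol; both barriers are in electronic energy in the gas phase. Finally, set against B3LYP-D3(BJ)/def2-SVP, PBE0-D3(BJ)/def2-TZVP//B3LYP-D3(BJ)/def2-SVP raises the barrier, counted from the reactant at its lowest located minimum, by 4.3 kcal/mol; both barriers are in electronic energy in the gas phase.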